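Today we begin with frontier orbitals, and for those you need the two molecules in front of you: partner A is `[S-:9][N+:4]#[C:8]C1OCCO1`, which bears N4, C8 and S9, and partner B is `C[C:5](C)=[N:6]C(F)(F)F`, which bears C5 and N6. One molecule brings the HOMO of partner A at -6.0 eV at B3LYP-D3(BJ)/def2-SVP and the LUMO of partner A at -0.7 eV at B3LYP-D3(BJ)/def2-SVP. The other brings the HOMO of partner B at -7.7 eV at B3LYP-D3(BJ)/def2-SVP and the LUMO of partner B at -1.2 eV at B3LYP-D3(BJ)/def2-SVP. Which filled orbital stands closer to which empty one? Here the gap from the HOMO of partner B to the LUMO of partner A at B3LYP-D3(BJ)/def2-SVP, 7.0 eV, is larger than the gap from the HOMO of partner A to the LUMO of partner B at B3LYP-D3(BJ)/def2-SVP, 4.8 eV.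

Now look at the whole change as drawn: `C1COC([C:8]#[N+:4][S-:9])O1.C[C:5](C)=[N:6]C(F)(F)F>>C[C:5]1(C)[S:9][N:4]=[C:8](C2OCCO2)[N:6]1C(F)(F)F`. As drawn, from left to right, this step is a 1,3-dipolar cycloaddition of a nitrile sulfide to an imine.

What has to happen? Read the labels with me. Two bonds form: C8-N6 and S9-C5. The carbon C8 carries a saturated ring holding two oxygen atoms. N6 carries the trifluoromethyl group, and C5 carries two methyl groups. On the left, N4 bears a formal plus charge and S9 a formal minus charge; on the right, neither has a formal charge. C8-N4 is drawn triple on the left and double on the right. N6-C5 is drawn double on the left, and it drops to a single bond. Follow the atoms S9, N4, C8, N6 and C5 around and you see that they end up in one ring.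

So what do you ask of the transition state? How long are the new bonds there, how far has each come, and does charge pass between the partners? You need one convention for this: by bond order is meant the Wiberg bond order in the IAO basis, by charge the IAO charge, at B3LYP-D3(BJ)/def2-SVP.

Take the distances. The optimised saddle point has 2.03 Å for C8-N6 and 2.79 Å for S9-C5 at the transition state. Compare the finished ring, with C8-N6 measuring 1.41 Å at the product end of the path and S9-C5 measuring 1.88 Å.

Now the bond orders of the new bonds: the bond order of C8-N6 at the transition state, 0.33, is larger than that of S9-C5, 0.24. And the two multiple bonds of the starting molecules? They stand at a bond order of 2.19 for C8-N4 at the transition state and a bond order of 1.54 for N6-C5.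

How much of the journey is that? C8-N6 has covered 30% of the way to its product bond order, and S9-C5 has covered 25% of the way to its product bond order. On average the two forming bonds stand at 28% of their change in bond order. Where does that place the saddle point between the two ends? This is an early transition state, and the path has a single stage.

Which way does charge go? Partner A has taken up 0.03 e of charge at the transition state, and partner B has given up 0.03 e of charge at the transition state.

How high is the climb, then? For the energies, here the level is ωB97X-D/def2-TZVP//B3LYP-D3(BJ)/def2-SVP in the gas phase, energies are told in electronic energy with zero-point energy and a barrier is measured from the separated molecules, save where something else is named. The calculation gives an 8.1 kcal/mol barrier in electronic energy with zero-point energy above the separated molecules at ωB97X-D/def2-TZVP//B3LYP-D3(BJ)/def2-SVP in the gas phase. And where does the step end? The step closes with a reaction energy that comes to -35.3 kcal/mol in electronic energy with zero-point energy between the separate, relaxed molecules of the two sides at ωB97X-D/def2-TZVP//B3LYP-D3(BJ)/def2-SVP in the gas phase.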